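`CC(C)(C)/[CH:8]=[CH:4]/[CH2:2][O:1][C:7](C(Cl)(Cl)Cl)=[NH:3]`

N3-C8 is the bond to be made and O1-C2 the bond to be broken in `CC(C)(C)/[CH:8]=[CH:4]/[CH2:2][O:1][C:7](C(Cl)(Cl)Cl)=[NH:3]>>CC(C)(C)[C@H:8]([CH:4]=[CH2:2])[NH:3][C:7](C(Cl)(Cl)Cl)=[O:1]`. As drawn, from left to right, this step is a [3,3]-sigmatropic rearrangement of an allylic imidate to an amide (the Overman type). The reactant `CC(C)(C)/[CH:8]=[CH:4]/[CH2:2][O:1][C:7](=[NH:3])C(Cl)(Cl)Cl` is an open chain. Its oxygen O1 links two carbons: C2, a methylene carbon, and C7, the imidate carbon. C7 also carries a trichloromethyl group and a double bond to N3, and N3 bears one hydrogen. From C2 the chain runs to C4, and C4 and C8 share the double bond of the allyl unit, drawn trans. C4 bears one hydrogen; C8 bears one hydrogen and a tert-butyl group. N3 and C8, the two atoms that have to join, stand at the two ends of the chain N3, C7, O1, C2, C4, C8. At the saddle point these six reacting atoms form a ring, a chair. Four other bonds change their order in the same step. C7-O1 rises to a double bond and N3-C7 drops to a single bond. The imidate unit becomes an amide unit. C2-C4 rises to a double bond and C4-C8 drops to a single bond. The product `[CH2:2]=[CH:4][C@H:8]([NH:3][C:7](=[O:1])C(Cl)(Cl)Cl)C(C)(C)C` is new in three places: a carbonyl group at C7, which keeps its trichloromethyl group; a terminal vinyl group made of C4 and C2; and a stereocentre at C8, which now bears N3, C4, one hydrogen and the tert-butyl group. N3 keeps its hydrogen. Geometries from B3LYP-D3(BJ)/def2-SVP; on them electronic energies in the gas phase, barriers from the reactant at its lowest located minimum. -4.1 kcal/mol: by so much this step's barrier moves from B3LYP/def2-SVP, 32.4 kcal/mol, to B3LYP-D3(BJ)/def2-SVP, 28.3 kcal/mol. That move has a median of -3.4 kcal/mol in its class (85 steps computed alike) and runs from -5.6 kcal/mol to -2.1 kcal/mol in eight of ten: this step lies inside that span. Add the class's median to a barrier at B3LYP/def2-SVP: in eight of ten or more of these steps the sum lay within 2.2 kcal/mol of the barrier at B3LYP-D3(BJ)/def2-SVP; on a next step of the class allow for as much. For this step too the sum came within the allowance: 29.0 kcal/mol, 0.7 kcal/mol from its barrier at B3LYP-D3(BJ)/def2-SVP; without the median added the miss is 4.1 kcal/mol; this step is itself among the 85 steps counted.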